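`C[c:2]1[n:1][c:8](C)[n:3](C)[c:7]1O`

Methyl groups sit on C2, C8 and N3 of the five-membered imidazole ring in `C[c:2]1[n:1][c:8](C)[n:3](C)[c:7]1O`, a hydroxyl group sits on C7, and N1 is the bare ring nitrogen. The product of the step is `C[C:2]1(/[C:7](O)=[N:3]/C)[N:1]=[C:8]1C`.

A class here gathers steps in which the same bonds change; in this step a carbon-carbon bond forms, an aromatic carbon-nitrogen bond breaks, two aromatic carbon-nitrogen bonds become double bonds, an aromatic carbon-carbon bond becomes a single bond and an aromatic carbon-nitrogen bond becomes a single bond; its fellow members are steps that start from one molecule, from two public data sets, recomputed here. Of a structure only the changing bonds, and which of them have an atom in common, decide on membership; 9 non-hydrogen atoms is the largest member's size.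

Which bond is lost from the ring? N3-C8 breaks, and the ring opens there, between two atoms that each carry a methyl group.

Which bond is new? C8-C2 forms. These two carbons each carry a methyl group, and N1 lies between them, bonded to both, so C8-C2 closes a three-membered ring of C2, N1 and C8, an azirine.

Which bonds keep their atoms and change order? C7-C2 drops to a single bond, and C2-N1 drops to a single bond. N3-C7 rises to a double bond, and C8-N1 rises to a double bond.

What does C2 bear in the product? It holds four single bonds, to its methyl group, to N1, to C8 and to C7. The chain on C2 is C7, with its hydroxyl group, joined to N3, with its methyl group.

In this class one molecule passes through the saddle point; level, geometries and harmonic frequencies: B3LYP-D3(BJ)/def2-SVP, gas phase; both barriers count from the minimum at the reactant end of the path. No vibration is ever at rest; what all of them keep at absolute zero is the zero-point energy, and its change enters the barrier. In electronic energy the barrier is 95.7 kcal/mol, with zero-point energy 92.1 kcal/mol: this step's correction comes to -3.6 kcal/mol. Counted over 51 of the class's steps, the correction has a median of -3.8 kcal/mol; the middle four fifths reach from -4.5 kcal/mol to -3.1 kcal/mol; the step told here lies inside that range. With only the electronic barrier of a further step in hand: take off 3.8 kcal/mol, keep 0.7 kcal/mol as margin; at least four of five counted steps lay inside. For this step the median correction gives 91.9 kcal/mol, the computed barrier 92.1 kcal/mol: a gap of 0.2 kcal/mol, inside the margin.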